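`C[C:3](C[C:8](C)(C)[C:4](=O)O)=[CH2:1]`

What does this step do to the carbon skeleton of the acid, and how high is its barrier?

Start with the ring of four atoms in which the bonds change at the saddle point, C1, C3, C4 and C8, and with the reaction as drawn: `C[C:3](C[C:8](C)(C)[C:4](=O)O)=[CH2:1]>>C[C:3]1([CH2:1][C:4](=O)O)C[C:8]1(C)C`. What changes in this step is this: two carbon-carbon bonds form, a carbon-carbon bond breaks and a carbon-carbon double bond becomes a single bond; the class of this step holds steps that start from one molecule, taken from a public data set and computed anew, that share one pattern of such changes with it. For the class it counts which bonds change and which of them share an atom, nothing else in the molecule; no member has more than 10 non-hydrogen atoms.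

The reactant is an open-chain carboxylic acid with a terminal alkene. C1 is the methylene end of that double bond. C3 is its inner carbon, and it bears a methyl group and a methylene link that leads to C8. C8 is a quaternary carbon: it carries two methyl groups, that methylene link and C4, the carbon of the carboxyl group. C4 bears a carbonyl oxygen and a hydroxyl group.

Now to the changes, one bond at a time. C8-C4 breaks. C8-C3 forms between the quaternary carbon and the inner alkene carbon. C4-C1 forms at the methylene end of the alkene. C3-C1 drops to a single bond.

The product holds a three-membered ring, a cyclopropane made of C3, C8 and the methylene carbon that linked them in the reactant. In that ring C8 bears two methyl groups, and C3 bears a methyl group and C1, now a methylene group that carries the carboxyl group.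

The two barriers told here count from the minimum at the reactant end of the path; in this class one molecule passes through the saddle point; all at B3LYP-D3(BJ)/def2-SVP in the gas phase, the geometries and harmonic frequencies too. Vibrations keep half a quantum each even at absolute zero: the zero-point energy; its change on the way to the saddle point goes into the barrier. In electronic energy the barrier is 82.9 kcal/mol, with zero-point energy 80.0 kcal/mol: this step's correction comes to -2.9 kcal/mol. 257 steps counted for the class: a median correction of -2.0 kcal/mol, four in five between -3.1 kcal/mol and -1.3 kcal/mol; this step's correction lies inside that range. On a further step of the class take 2.0 kcal/mol off the electronic barrier and keep a margin of 1.1 kcal/mol: that held in at least four of five counted steps. Checked on this step itself: 80.9 kcal/mol from the rule, 80.0 kcal/mol from the calculation, a distance of 0.9 kcal/mol, inside the margin.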